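For the step `CS(=O)(=O)[N:1]=[N+:4]=[N-:5].N#C/[CH:8]=[CH:2]\C#N>>CS(=O)(=O)[N:1]1[N:4]=[N:5][C@H:2](C#N)[C@@H:8]1C#N`, the frontier orbitals of the two molecules are where the reading begins, and partner A is `CS(=O)(=O)[N:1]=[N+:4]=[N-:5]`, which bears N1, N4 and N5, and partner B is `N#C/[CH:8]=[CH:2]\C#N`, which bears C2 and C8. Partner A has the HOMO of partner A at -8.2 eV at B3LYP-D3(BJ)/def2-SVP and the LUMO of partner A at -2.1 eV at B3LYP-D3(BJ)/def2-SVP. Partner B has the HOMO of partner B at -8.5 eV at B3LYP-D3(BJ)/def2-SVP and the LUMO of partner B at -3.2 eV at B3LYP-D3(BJ)/def2-SVP. Which pairing of an occupied with an empty orbital lies closer in energy? Of the two pairings, the gap from the HOMO of partner B to the LUMO of partner A at B3LYP-D3(BJ)/def2-SVP, 6.4 eV, is larger than the gap from the HOMO of partner A to the LUMO of partner B at B3LYP-D3(BJ)/def2-SVP, 5.1 eV.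

The step drawn here, read from left to right, is a 1,3-dipolar cycloaddition of an azide to an alkene. N1 and N5 are the two ends of the chain N1, N4, N5 in partner A, and N1 carries the methylsulfonyl group. C2 and C8 each bear a cyano group. Two bonds form, N1-C8 and N5-C2, which closes a ring of five atoms: N1, N4, N5, C2 and C8. No bond breaks as drawn, yet N1-N4 and C8-C2 each drop to a single bond.

How long are the two new bonds at the saddle point? The optimised saddle point, with a single imaginary frequency of 441i cm-1, has lengths of 2.00 Å for N1-C8 and 2.11 Å for N5-C2 at the transition state. The other end of the path has N1-C8 measuring 1.47 Å at the product end of the path and N5-C2 measuring 1.50 Å. In what follows, by bond order is meant the Wiberg bond order in the IAO basis, by charge the IAO charge, at B3LYP-D3(BJ)/def2-SVP. Has one new bond come further than the other? The transition state has N1-C8 with a bond order of 0.41 at the transition state and N5-C2 with a bond order of 0.40. N1-C8 has made 44% of its change in bond order, and N5-C2 has made 42% of its change in bond order. N1-C8 and N5-C2 are about equally far along at the transition state. Where between reactant and product does this structure lie, and how many stages does the path have? This is a central transition state, and the path has a single stage. Which partner gives up electrons? Partner A has given up 0.04 e of charge at the transition state, and partner B has taken up 0.04 e of charge at the transition state.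

How high is the climb? Unless something else is named, barriers are counted from the separated molecules and given in electronic energy, in the gas phase, at ωB97M-V/def2-TZVP//B3LYP-D3(BJ)/def2-SVP. The calculation gives a barrier of 22.0 kcal/mol in electronic energy above the separated molecules at ωB97M-V/def2-TZVP//B3LYP-D3(BJ)/def2-SVP in the gas phase. Where does the step end? It ends with a reaction energy that comes to -18.1 kcal/mol in electronic energy between the separate, relaxed molecules of the two sides at ωB97M-V/def2-TZVP//B3LYP-D3(BJ)/def2-SVP in the gas phase.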